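The bonds to make and the double bonds to give up carry their atom labels in `C[C:6](O)=[O:3].C[C:2](N)=[CH2:8]>>C[C@@:6]1(O)[O:3][C@:2](C)(N)[CH2:8]1`. The bonds that change in this step: a carbon-carbon bond forms, a carbon-oxygen bond forms, a carbon-carbon double bond becomes a single bond and a carbon-oxygen double bond becomes a single bond; the members of its class, steps that start from two molecules, drawn from a public data set and recomputed here, share this pattern. For the class it counts which bonds change and which of them share an atom, nothing else in the molecules; no member has more than 10 non-hydrogen atoms.

One partner, `C[C:6](O)=[O:3]`, is acetic acid. Its carboxyl carbon C6 bears a methyl group and a hydroxyl group and is double-bonded to O3, and O3 has no other neighbour. The other partner, `C[C:2](N)=[CH2:8]`, is an enamine. Its C2 bears a methyl group and a primary amino group and is double-bonded to C8, a methylene end with two hydrogens. Neither molecule carries a formal charge. Each partner brings one double bond to the step: a carbon-oxygen one from the acid, a carbon-carbon one from the enamine. The hydroxyl group on C6 and the amino group on C2 each stand directly on a reacting carbon. C6-C8 forms between the carboxyl carbon and the methylene end. O3-C2 forms between the carbonyl oxygen and the carbon that bears the amino group. C2-C8 drops to a single bond, and C6-O3 drops to a single bond. At the saddle point C6, O3, C2 and C8 form a ring of four atoms. What is new in `C[C@:6]1(O)[CH2:8][C@@:2](C)(N)[O:3]1` is an oxetane ring. In it C6 bears methyl, hydroxyl, O3 and C8; C2 bears methyl, amino, O3 and C8; O3 bears two carbons; and C8 is a methylene group between C6 and C2.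

The two barriers are taken from the separated molecules; one level serves throughout, B3LYP-D3(BJ)/def2-SVP, for geometries and harmonic frequencies too; free energies are for ideal gases at 1 atm each, 298.15 K; in this class two molecules meet at the saddle point. Zero-point energy, thermal enthalpy and entropy all change on the way up; the first two changes, and minus the temperature times the third, make the electronic barrier a free energy of activation. In free energy the barrier of this step reads 50.0 kcal/mol, in electronic energy 36.1 kcal/mol: they differ by the correction, +13.9 kcal/mol. Taken alone the entropy term amounts to +13.7 kcal/mol; joining two freely moving molecules into one unit at the saddle point trades translation and rotation for vibration. Over 181 counted steps of the class: a median correction of +13.7 kcal/mol, +12.1 kcal/mol to +15.3 kcal/mol for four in five; this step's correction lies inside that range. To estimate a further step of this class, add 13.7 kcal/mol to its electronic barrier and expect to be within 1.6 kcal/mol, as for at least four in five counted steps. Applied here the rule yields 49.8 kcal/mol, the calculation 50.0 kcal/mol; that leaves 0.2 kcal/mol, which is inside the margin.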